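The forecaster could see the structures of the step, the bonds that change, the level, the medium and what was asked. It could see no number of the calculation.

The step as drawn runs `C/C(c1ccncc1)=[C:4]1/[CH2:2][C:3](=O)[O:1]1>>CC(c1ccncc1)=[C:4]=[CH2:2].O=[C:3]=[O:1]`. The step drawn here, read from left to right, is a loss of carbon dioxide from a 4-alkylidene beta-lactone to an allene. The reactant holds a four-membered ring of O1, C2, C3 and C4, and C4 carries an exocyclic double bond to the carbon that bears the methyl group and the pyridyl ring. Two bonds break, C2-C3 and O1-C4. C3 leaves with O1 as carbon dioxide, and C3-O1 rises to a double bond. C2 stays on C4, C2-C4 rises to a double bond, and C4 becomes the central carbon of the allene.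

What would someone with only these drawings say about the two breaking bonds? The forecaster reasoned that the carbon-oxygen bond would be the weaker and more polarizable of the two, but was mistaken to call it weaker: such a vinylic bond, though more polar, is normally stronger than an allylic carbon-carbon bond. It expected negative charge to gather on the departing fragment and cationic character to gather on C4. The carbon-carbon bond should trail, since C3 would have to pass through a bent geometry before straightening into carbon dioxide. O1-C4 should therefore be stretched further than C2-C3 at the transition state, and the forecaster guessed a distance for each.

How high should the climb be? The forecaster judged that the pyridyl ring would stabilise C4 less than a phenyl ring would. It reasoned that the methyl group would help a little. It argued that opening the ring should not by itself pay for breaking a sigma bond to a carbonyl carbon. From that it guessed a height for the barrier.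

And where should the transition state stand? The forecaster reasoned that the two cumulated double bonds of carbon dioxide would give a large driving force. It concluded that the transition state should be central on the path.

Now the calculation. Its saddle point has a single imaginary frequency of 816i cm-1, and the path runs in one stage.

What has happened there to the carbon-carbon bond of the ring? It starts from C2-C3 at 1.53 Å at the reactant end of the path and arrives at C2-C3 at 1.80 Å at the transition state. The forecast of 1.95 Å for C2-C3 came out 0.15 Å too long, which counts as a hit.

Across the ring, the carbon-oxygen bond goes from O1-C4 at 1.41 Å at the reactant end of the path to O1-C4 at 2.15 Å at the transition state. The forecast of 2.15 Å for O1-C4 came out exactly right, which counts as a hit.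

What does this structure cost? Energies are given in electronic energy at ωB97M-V/def2-TZVP//B3LYP-D3(BJ)/def2-SVP in the gas phase, unless something else is named, and a barrier is counted from the reactant at its lowest located minimum. Keeping the structures of the saddle point and of the minima on both sides as B3LYP-D3(BJ)/def2-SVP gave them, the barrier in electronic energy above the reactant at its lowest located minimum in the gas phase is 48.1 kcal/mol at B3LYP-D3(BJ)/def2-SVP, 53.7 kcal/mol at PBE0-D3(BJ)/def2-SVP, 55.1 kcal/mol at ωB97X-D/def2-SVP, 51.8 kcal/mol at ωB97X-D/def2-TZVP and 51.5 kcal/mol at ωB97M-V/def2-TZVP. The blind forecast of 37.0 kcal/mol for the barrier in electronic energy above the reactant at its lowest located minimum at ωB97M-V/def2-TZVP//B3LYP-D3(BJ)/def2-SVP in the gas phase came out 14.5 kcal/mol too low.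

Which bond carries the motion over the saddle point? C2-C3 makes up 65% of the stretching of the two breaking bonds in the imaginary mode, and O1-C4 makes up 35% of the stretching of the two breaking bonds in the imaginary mode.

How far has each bond come at this point? Charges are IAO charges and bond orders are Wiberg bond orders in the IAO basis, at B3LYP-D3(BJ)/def2-SVP. The structure carries a C2-C4 bond order of 1.32 at the transition state beside a C3-O1 bond order of 1.48. The two breaking bonds stand at a C2-C3 bond order of 0.54 and an O1-C4 bond order of 0.20. C2-C3 stands at 43% of its change in bond order, and O1-C4 stands at 79% of its change in bond order. The two breaking bonds have made 61% of their change in bond order on average. The blind forecast that the transition state would be central does not hold: the saddle point is late.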